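Reading `c1cc(Nc2c(c(=O)c3cc(ccc3o2)F)[CH:8]=[O:5])ccc1.[C:10]1(=[CH:4]COCC1)[N:1]1CCC[C@H]1C([OH:7])=O>>c1(c(c(c2c(o1)ccc(c2)F)=O)[C@@H:8]([C@H:4]1COCC/[C:10]1=[N+:1]1/[C@@H](CCC1)C(=O)[O-:7])[OH:5])Nc1ccccc1`, C8-C4 forms, O5-H7 forms and H7-O7 breaks. C10-C4 becomes a single bond, N1-C10 becomes double, and O5-C8 becomes single. In the substrate, C8 is the aldehyde carbon and O5 its oxygen. In the pyranone proline enamine, C4 is a ring carbon double-bonded to C10, C10 is bonded to N1, and H7 is the acid hydrogen on O7. That molecule holds a six-membered ring with one oxygen in it, plus the five-membered proline ring. In the product, O5 belongs to a hydroxyl group, N1 has a formal positive charge and O7 a formal negative one. The step is an addition of a proline enamine to an aldehyde.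

Open questions for later me: how high is the barrier of this saddle point, how far apart do the kinds of energy put it, and how far apart do the two zeros lie?

Note on conventions: the zero is the separate molecules, in gas-phase electronic energy, unless noted. The structures and energies were taken from OrbMol v2 (a neural network potential).

The bare number is a barrier of 7.1 kcal/mol, in electronic energy, above the separate molecules. The barrier belongs to a single initial conformer.

Now the kind of energy. The treatment of low modes after Grimme places each vibration's entropy between that of a harmonic oscillator and that of a free rotor, the softer the vibration the closer to the rotor, while zero-point energy and enthalpy stay harmonic. On the scale of free energy (low modes treated after Grimme, 1 atm and 298 K), the barrier from the separate molecules is 15.6 kcal/mol higher than in electronic energy. The saddle point then stands at a barrier of 22.7 kcal/mol, in free energy, above the separate molecules.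

Next, the zero. With two partners, the count has two possible zeros, and the choice needs writing down each time. The electronic barrier is 14.0 kcal/mol higher from the partners' complex than from the separated molecules. That gives a barrier of 21.1 kcal/mol, in electronic energy, above the two partners' complex. Beside it stands a barrier of 21.1 kcal/mol, in free energy, above the complex of both partners.

This step has a reaction energy of 9.2 kcal/mol, in electronic energy, from one end of the path to the other (from the complex, not from the separated molecules). The potential stands in for ωB97M-V/def2-TZVPD. To match DFT on steps of this kind, the energy of the saddle point was lowered by three tenths of a kcal/mol. Electronic energies include no zero-point energy, and a hydrogen moves in this step. A hydrogen bond that is not drawn joins a hydrogen on nitrogen of the substrate to O5 at all three points.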